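As drawn, `[CH:9]#[N+:5][CH2-:6].CO/[CH:4]=[CH:2]/[N+](=O)[O-]>>CO[C@H:4]1[CH2:6][N:5]=[CH:9][C@@H:2]1[N+](=O)[O-]` places a methoxy group on C4 and a nitro group on C2, the two alkene carbons, while C9 and C6 of the other molecule carry hydrogens alone. As drawn, from left to right, this step is a 1,3-dipolar cycloaddition of a nitrile ylide to an alkene.

What does the nitrile ylide consist of? It is an open chain of three heavy atoms, C9, N5 and C6. C9 is a terminal carbon with one hydrogen, joined to N5 by a triple bond. N5 bears the formal positive charge and no hydrogen. C6 is a methylene end with the formal negative charge, joined to N5 by a single bond.

What does the alkene consist of? C4 and C2 are joined by a double bond, and each bears one hydrogen. The oxygen of the methoxy group is bonded to C4, and the nitrogen of the nitro group is bonded to C2. The two groups stand trans across the double bond as drawn.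

Which atoms join? C9 bonds to C2, the carbon with the nitro group, and C6 bonds to C4, the carbon with the methoxy group. Two bonds form, C9-C2 and C6-C4, in this step. C2-C4 drops to a single bond.

What is new in the product? A five-membered ring closes through C2, C4, C6, N5 and C9, and a carbon-nitrogen double bond lies within it in place of the triple bond. C4 with its methoxy group and C2 with its nitro group are now stereocentres. N5 and C6 carry no formal charge.

The geometries come from B3LYP-D3(BJ)/def2-SVP; the barriers, electronic energies in the gas phase, count from the separated molecules. The barrier of this step: 6.7 kcal/mol at M06-2X/def2-TZVP; 7.2 kcal/mol at ωB97M-V/def2-TZVP; the move, +0.5 kcal/mol. Its class, 102 steps computed alike, has a median of -0.2 kcal/mol for that change, with eight of ten from -0.5 kcal/mol to +0.1 kcal/mol: this step lies over the upper end of that span. Between M06-2X/def2-TZVP and ωB97M-V/def2-TZVP the class's median move is small, -0.2 kcal/mol: on a next step of this class computed alike it is the allowance that counts: 0.3 kcal/mol around the barrier at M06-2X/def2-TZVP with the median added, as in eight of ten or more of these steps. For this step the sum is 6.5 kcal/mol and the barrier at ωB97M-V/def2-TZVP 7.2 kcal/mol: 0.7 kcal/mol apart, outside the allowance.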